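`N/[N:8]=[CH:1]\[C:6](N)(O)[OH:9]`

Let us put the bonds on the board before anything else. C6-N8 forms, C1-O9 forms, and C6-O9 breaks. C1-N8 is drawn double in the reactant and drops to a single bond in the product.

The reactant is `N/[N:8]=[CH:1]\[C:6](N)(O)[OH:9]`. N8 carries an amino group and is doubly bonded to C1, which bears one hydrogen. C1 is joined to C6, and C6 holds an amino group and two hydroxyl groups, one of them O9. The product is `N[N:8]1[CH:1]([OH:9])[C:6]1(N)O`. There N8, C1 and C6 make a three-membered ring, O9 has moved as a hydroxyl group from C6 to its neighbour C1, and C6 keeps its amino group and its other hydroxyl group.

So we have a ring closure and a shift of a hydroxyl group between adjacent carbons, written as a single step. At the saddle point the reacting atoms C1, C6, N8 and O9 form a ring of four atoms.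

What do we want to know? How high is the saddle point above the reactant minimum? How far does that number depend on the level at which we ask for it? And what does the product cost against the reactant?

We need a convention before any energy goes on the board: the level is B3LYP-D3(BJ)/def2-SVP in the gas phase and the energies are given in electronic energy, unless something else is named; a barrier is counted from the minimum at the reactant end of the path.

We begin with the climb, on structures optimised once: keeping the structures of the saddle point and of the minima on both sides as B3LYP-D3(BJ)/def2-SVP gave them, the barrier in electronic energy above the minimum at the reactant end of the path in the gas phase is 71.0 kcal/mol at B3LYP-D3(BJ)/def2-SVP, 74.0 kcal/mol at M06-2X/def2-TZVP and 72.0 kcal/mol at ωB97M-V/def2-TZVP.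

Now we take the other levels one by one against the level of the geometry. For the first of them, in electronic energy in the gas phase, the change from B3LYP-D3(BJ)/def2-SVP to M06-2X/def2-TZVP//B3LYP-D3(BJ)/def2-SVP raises the barrier, counted from the minimum at the reactant end of the path, by 3.0 kcal/mol.

That leaves the two ends of the path. With the level of the geometry itself, the calculation finds a 23.7 kcal/mol reaction energy in electronic energy between the minima at the two ends of the path at B3LYP-D3(BJ)/def2-SVP in the gas phase. The next entry on the board is a 21.3 kcal/mol reaction energy in electronic energy between the minima at the two ends of the path at M06-2X/def2-TZVP//B3LYP-D3(BJ)/def2-SVP in the gas phase. For the remaining level we write down a 22.4 kcal/mol reaction energy in electronic energy between the minima at the two ends of the path at ωB97M-V/def2-TZVP//B3LYP-D3(BJ)/def2-SVP in the gas phase.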